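`Br[C:2]([CH:4]=[CH2:5])=[CH2:8].Fc1cc(F)cc(C[CH:6]=[O:1])c1`

A bromine sits on C2 of the diene, next to the methylene end C8, and C2 is joined to C4, which carries the methylene end C5. In the other partner the aldehyde carbon C6 bears O1 and a methylene group, and that group links it to a benzene ring with two fluorines. The step as drawn is `Br[C:2]([CH:4]=[CH2:5])=[CH2:8].Fc1cc(F)cc(C[CH:6]=[O:1])c1>>Fc1cc(F)cc(C[C@@H:6]2[CH2:5][CH:4]=[C:2](Br)[CH2:8][O:1]2)c1`.

As drawn, from left to right, this step is a hetero-Diels-Alder reaction of a diene with a heterodienophile.

What changes? C5-C6 and C8-O1 form. C4-C2 rises to a double bond, while C5-C4, C2-C8 and C6-O1 each drop to a single bond. On this exo path the reacting atoms form a ring of six atoms.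

What cost might one read from the structures? The forecaster reasoned that the aldehyde would be a weak partner, with only a benzylic group on its carbon. It reasoned that the step should cost more than one with an activated alkene partner. The two fluorines should pull on the carbonyl only weakly through the methylene group. The bromine on C2 would polarise the diene and might help the transition state a little.

What of the overall balance? The forecaster reasoned that two pi bonds would be traded for two sigma bonds. It thought one lost pi bond would be a strong carbon-oxygen one. The aryl group was expected to add no stabilisation to the product. It concluded that the step should run downhill though less so than an all-carbon case.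

How high is the climb? Energies are given in electronic energy at ωB97M-V/def2-TZVP//B3LYP-D3(BJ)/def2-SVP in the gas phase and a barrier is counted from the separated molecules, unless something else is named. The calculation gives a barrier of 25.4 kcal/mol at ωB97M-V/def2-TZVP//B3LYP-D3(BJ)/def2-SVP in the gas phase, in electronic energy, above the separated molecules. The blind forecast of 28.0 kcal/mol for the barrier in electronic energy above the separated molecules at ωB97M-V/def2-TZVP//B3LYP-D3(BJ)/def2-SVP in the gas phase proved 2.6 kcal/mol too high.

From where is it counted? Another zero gives a barrier of 27.7 kcal/mol at ωB97M-V/def2-TZVP//B3LYP-D3(BJ)/def2-SVP in the gas phase, in electronic energy, above the complex of the two partners. Counted from the complex of the two partners the barrier in electronic energy at B3LYP-D3(BJ)/def2-SVP in the gas phase is 3.5 kcal/mol higher than counted from the separated molecules. The depth of the complex is no sharp number here: in a double-zeta basis close partners borrow each other's basis functions, and that lowers both the complex and the transition state by a few kcal/mol against the separated molecules.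

What does the level of theory do? One set of structures, the saddle point and the minima on both sides as optimised at B3LYP-D3(BJ)/def2-SVP, gives a barrier in electronic energy above the separated molecules in the gas phase of 19.3 kcal/mol at B3LYP-D3(BJ)/def2-SVP, 17.6 kcal/mol at PBE0-D3(BJ)/def2-SVP, 20.3 kcal/mol at PBE0-D3(BJ)/def2-TZVP and 25.4 kcal/mol at ωB97M-V/def2-TZVP. Two of these can be read against the level of the geometry. With B3LYP-D3(BJ)/def2-SVP as the reference, PBE0-D3(BJ)/def2-SVP//B3LYP-D3(BJ)/def2-SVP gives a barrier, counted from the separated molecules, that is 1.7 kcal/mol lower, in electronic energy in the gas phase. With B3LYP-D3(BJ)/def2-SVP as the reference, PBE0-D3(BJ)/def2-TZVP//B3LYP-D3(BJ)/def2-SVP moves the barrier, counted from the separated molecules, by no more than 1.0 kcal/mol, in electronic energy in the gas phase: the two values count as about the same.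

A continuum around the molecules comes last. The barrier, counted from the separated molecules, rises by 1.3 kcal/mol on the way from the gas phase into a conductor-like polarizable continuum model of toluene, at B3LYP-D3(BJ)/def2-SVP, in electronic energy. Next to that, the barrier, counted from the separated molecules, rises by 2.5 kcal/mol on the way from the gas phase into a conductor-like polarizable continuum model of acetonitrile, at B3LYP-D3(BJ)/def2-SVP, in electronic energy, and the barrier, counted from the separated molecules, rises by 1.9 kcal/mol on the way from the gas phase into the SMD (solvation model based on density) continuum model of acetonitrile, at B3LYP-D3(BJ)/def2-SVP, in electronic energy.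

Where does the step lead? The step has a reaction energy of -27.9 kcal/mol at ωB97M-V/def2-TZVP//B3LYP-D3(BJ)/def2-SVP in the gas phase, in electronic energy, between the minima at the two ends of the path. The same path has a reaction energy of -26.6 kcal/mol at B3LYP-D3(BJ)/def2-SVP in the gas phase, in electronic energy, between the minima at the two ends of the path. The two sides have a reaction energy of -30.2 kcal/mol at ωB97M-V/def2-TZVP//B3LYP-D3(BJ)/def2-SVP in the gas phase, in electronic energy, between the separate, relaxed molecules of the two sides. The blind forecast of -19.0 kcal/mol for the reaction energy in electronic energy between the separate, relaxed molecules of the two sides at ωB97M-V/def2-TZVP//B3LYP-D3(BJ)/def2-SVP in the gas phase proved 11.2 kcal/mol too high.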